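I start at the reactant end of the path. Two separate molecules, and nothing new is bonded yet. The reaction as drawn: `C/[N+:5]([CH2-:2])=[CH:9]/[C:4](C)=[O:3].CO[C:1]#[CH:10]>>CO[C:1]1=[CH:10][C@H:9]([C:4](C)=[O:3])[N:5](C)[CH2:2]1`.

I read the left side. One molecule carries a formal minus charge on the methylene carbon C2 and a formal plus charge on N5. N5 also holds a methyl group and is doubly bonded to C9. C9 bears one hydrogen and an acetyl group. C4 is the carbonyl carbon of that group and O3 its oxygen. The partner is a terminal alkyne. C1 holds a methoxy group, C10 holds a hydrogen, and a triple bond joins the two.

Now the right side. I commit to the mapping. The methylene carbon C2 is bonded to the methoxy-bearing carbon C1. C9 is bonded to the terminal carbon C10. So two bonds form, C2-C1 and C9-C10. C1 and C10 are joined by a double bond there, and N5-C9 has dropped to a single bond. N5 keeps its methyl group and carries no formal charge, and C2 stays bonded to it. The acetyl group stays on C9, which is now a stereocentre. C4 keeps O3 and its methyl group. The product holds a ring of five atoms. I walk round it to be sure: C1, C10, C9, N5, C2, and back to C1. I have my two bonds now.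

As drawn, from left to right, this step is a 1,3-dipolar cycloaddition of an azomethine ylide to an alkyne.

I want the path itself. Energies are given in electronic energy at B3LYP-D3(BJ)/def2-SVP in the gas phase, unless something else is named, and a barrier is counted from the complex of the two partners. The charges are IAO charges and the bond orders are of Wiberg's kind, in the IAO basis.

I fix on the atom pairs, C9 with C10 and C2 with C1. For these two pairs, at 4% of the stretch of the path in which the bonds change the electronic energy at B3LYP-D3(BJ)/def2-SVP in the gas phase is 8.8 kcal/mol above the complex of the two partners, with C9-C10 at 2.84 Å (bond order 0.05), C2-C1 at 2.64 Å (0.07).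

Where does the transition state lie? The transition state lies at 27% of the stretch of the path in which the bonds change.

How high is it? The calculation gives a barrier of 11.9 kcal/mol at B3LYP-D3(BJ)/def2-SVP in the gas phase, in electronic energy, above the complex of the two partners. Beside it stands a barrier of 12.4 kcal/mol at ωB97M-V/def2-TZVP//B3LYP-D3(BJ)/def2-SVP in the gas phase, in electronic energy, above the complex of the two partners.

Is this saddle point early or late? Early or late is judged here by the bond orders: on average the two forming bonds have come 21% of their way at the transition state (early under 40%, late over 60%), which makes it early; the place on the way, in per cent of the stretch, is a second measure.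

Along the path the bonds change in one stage.

I go on along the path and keep my eye on the same atoms. Reading the pairs C9 with C10 and C2 with C1 again, I find that at 98% of the stretch of the path in which the bonds change the electronic energy at B3LYP-D3(BJ)/def2-SVP in the gas phase is 48.4 kcal/mol below the complex of the two partners, with C9-C10 at 1.71 Å (bond order 0.89), C2-C1 at 1.52 Å (0.97). The path goes on beyond the point at 98% of that stretch: the energy there is still 15.6 kcal/mol above the minimum at the product end of the path. The calculation gives a -64.0 kcal/mol reaction energy at B3LYP-D3(BJ)/def2-SVP in the gas phase, in electronic energy, between the minima at the two ends of the path.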